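As drawn in `N[CH-:8][NH+:3]=[CH2:7].O[CH3:9]>>N[CH2:8][NH:3][CH2:7][CH2:9]O`, an amino group and one hydrogen sit on C8, which carries the formal minus charge; C8 is bonded to N3, which carries the formal plus charge and one hydrogen; and a hydroxyl group sits on C9 of the partner. The bonds that change in this step: a carbon-carbon bond forms, a carbon-hydrogen bond forms, a carbon-hydrogen bond breaks and a carbon-nitrogen double bond becomes a single bond; the members of its class, steps that start from two molecules, drawn from a public data set and recomputed here, share this pattern. The sorting looks at the changing bonds and at which of them share an atom, at nothing beyond in the molecules; the members hold up to 9 non-hydrogen atoms. One molecule, `[CH2:7]=[NH+:3][CH-:8]N`, is an open chain of four non-hydrogen atoms: the amino nitrogen, C8, N3 and C7, with C7 a methylene end joined to N3 by a double bond. The other, `[CH3:9]O`, is methanol, whose carbon C9 bears the hydroxyl group and three hydrogens, among them H9. The C9-H9 bond breaks and the C8-H9 bond forms, handing that hydrogen from one carbon to the other. C9 is joined to C7 by a new bond, the C9-C7 bond, and C7-N3 drops to a single bond. At the transition state the reacting atoms C8, N3, C7, C9 and H9 form a ring of five atoms. In the product, `N[CH2:8][NH:3][CH2:7][CH2:9]O`, C8 bears two hydrogens beside its amino group, N3 is an uncharged nitrogen with one hydrogen, and C7 and C9 are linked methylene groups, with the hydroxyl group at the end of the chain. Electronic energies in the gas phase, barriers from the separated molecules; both levels on geometries from B3LYP-D3(BJ)/def2-SVP. This step's barrier reads 30.5 kcal/mol at B3LYP-D3(BJ)/def2-SVP and 35.4 kcal/mol at ωB97M-V/def2-TZVP, a move by +4.9 kcal/mol. Its class, 54 steps computed alike, has a median of +3.3 kcal/mol for that change, with eight of ten from +0.2 kcal/mol to +5.4 kcal/mol: this step lies inside that span. With the median of the class added, the barrier at B3LYP-D3(BJ)/def2-SVP met the one at ωB97M-V/def2-TZVP within 3.1 kcal/mol in eight of ten or more of the counted steps; the same sum and allowance serve for a next step computed alike. Taken as it is, this step's barrier at B3LYP-D3(BJ)/def2-SVP misses the one at ωB97M-V/def2-TZVP by 4.9 kcal/mol; adding the median gives 33.8 kcal/mol and leaves 1.6 kcal/mol: within the allowance. This step belongs to the 54 steps counted.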